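The bonds to be made and unmade in this step are read from the labelled reaction, `CC(C)(C)OC(=O)[C:5](/[CH:7]=[CH:4]\[CH:1]=[CH2:2])=[O:8]>>CC(C)(C)OC(=O)[C:5]1=[CH:7][CH:4]=[CH:1][CH2:2][O:8]1`. As drawn, from left to right, this step is a 6 pi electrocyclic ring closure.

The reactant, `[CH2:2]=[CH:1]/[CH:4]=[CH:7]\[C:5](=[O:8])C(=O)OC(C)(C)C`, is an open chain, and its reacting part runs through six atoms in the sequence O8, C5, C7, C4, C1, C2. It begins at the carbonyl oxygen O8 and ends at the methylene end C2. As drawn, this chain holds three double bonds, C5-O8, C4-C7 and C2-C1, joined by the single bonds C7-C5 and C1-C4. The double bond C4-C7 is drawn cis, with C5 and C1 on the same side.

The product, `CC(C)(C)OC(=O)[C:5]1=[CH:7][CH:4]=[CH:1][CH2:2][O:8]1`, is a ring of six atoms, five carbons and one oxygen. C2-O8 forms, and this new bond closes the ring. Each pair of atoms bonded in the reactant stays bonded in the product, and each hydrogen stays on its carbon. The remaining changes are changes of bond order along the chain. C5-O8 drops to a single bond, and C7-C5 rises to a double bond. C4-C7 drops to a single bond, and C1-C4 rises to a double bond. C2-C1 drops to a single bond. O8 thus ends up as the ring oxygen, bonded to C2 and C5, and C2 becomes a saturated ring carbon with its two hydrogens.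

The substitution is confined to one end of the chain. C5 bears the ester group, whose carbonyl carbon is attached directly to C5, and this group is drawn the same on both sides of the reaction. Its tert-butyl group stands on the ester's singly bonded oxygen, three bonds away from C5. C7 is the neighbour of C5 and carries one hydrogen, as do C4 and C1. C2 carries two hydrogens. In the product, C5 is the ring carbon bonded to O8, to C7 and to the ester group. The new bond joins O8, the atom on the ester-bearing carbon, to the methylene end C2.

How far a bond has come means the share that it has made of its change in Wiberg bond order between the path's two ends; energies are electronic, at B3LYP-D3(BJ)/def2-SVP, in the gas phase, counted from the minimum at the reactant end of the path. 15.3 kcal/mol is the barrier, -7.2 kcal/mol the reaction energy. The saddle point in numbers: C2-O8 1.99 Å (bond order 0.38). There the forming bond has come 37% of its way; in its class, 174 steps computed alike, the median is 40% and eight of ten lie between 37% and 41%: this step lies at the lower edge of that span, within a point of its end. Up to a reaction energy of -22.7 kcal/mol, their median, these steps make up the more downhill half, with saddle points at a median of 41%; the other half at 39%: 2 points apart, the more downhill half the further along, but step by step the tie is weak (a correlation of -0.45 between reaction energy and progress; short of -0.50): in this class the two halves do not part clearly; this step is of the less downhill half. Beside two other classes computed alike, from the most downhill on, each with its median reaction energy and the median of how far the bonds have come at its saddle points: 410 steps of the kind a 1,3-dipolar cycloaddition of a nitrile sulfide to an alkene: -33.6 kcal/mol, 27%; this step's own class, 174 steps: -22.7 kcal/mol, 40%; 73 steps of the kind a 1,5-shift of an acyl group between the two oxygens of an enol ester of a 1,3-dicarbonyl compound: +0.3 kcal/mol, 50%. In this step's class the bonds have come within 3 points of the class's median in eight of ten or more of the steps: so much to allow for on a next step of the class. At the more reliable ωB97M-V/def2-TZVP the median reaction energy for the 1,3-dipolar cycloaddition of a nitrile sulfide to an alkene would be about -44 kcal/mol in place of -33.6 kcal/mol.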